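Note to self, the reaction as drawn: `C[C@@H:6]1[O:4][CH:9]=[C:3]1c1ccc([N+](=O)[O-])cc1>>C/[CH:6]=[C:3](/c1ccc([N+](=O)[O-])cc1)[CH:9]=[O:4]`.

Groups come first. C3 carries the para-nitrophenyl ring, with the nitro group on that ring opposite the point of attachment. C6 carries a methyl group and one hydrogen, and it is the one stereocentre of the reactant. C9 carries one hydrogen. O4 has no substituent: it is the ring oxygen, bonded to C6 and to C9.

The drawn reactant holds a four-membered ring of three carbons and one oxygen. Going round it: O4 to C9, C9 to C3 by the ring's double bond, C3 to C6, and C6 back to O4.

Now the other side. Apart from the benzene ring, the drawn product has no ring at all: it is an open chain with an aldehyde at C9 and a carbon-carbon double bond between C3 and C6. Counting atoms on both sides gives the same formula, so this is an isomerisation: nothing enters and nothing leaves. C9 keeps its hydrogen, which becomes the aldehyde hydrogen. C6 keeps its hydrogen too, so no hydrogen shifts. C3 has the same three neighbours on both sides: the aryl ring, C6 and C9. One bond breaks, and it is the ring bond between oxygen and the saturated carbon. C6 ends up as a double-bond carbon, so the stereocentre is gone. The drawn product has the methyl group and C9 on the same side of the C3-C6 double bond, with the aryl ring on the opposite side. No bond of the nitrophenyl group changes, and the methyl group keeps its bond to C6. The whole change runs through one saddle point between the two minima.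

Each number in a solvent rests on single points at the gas-phase geometries, in electronic energy at B3LYP-D3(BJ)/def2-SVP, and is set against the gas phase; the barrier is counted from the minimum at the reactant end of the path; up to 0.5 kcal/mol counts as about the same.

The calculation finds a barrier of 27.6 kcal/mol in the gas phase for this ring opening.

In acetonitrile the conductor-like model lowers the barrier by 2.1 kcal/mol and SMD lowers it by 2.2 kcal/mol.

In toluene the conductor-like model lowers the barrier by 1.1 kcal/mol and SMD lowers it by 1.0 kcal/mol.

In the conductor-like model the barrier comes out 1.0 kcal/mol lower in acetonitrile than in toluene.

By charge is meant the IAO charge.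

The labelled atoms are C3, O4, C6 and C9, the ring atoms of the drawn reactant: O4-C6 breaks, O4-C9 rises to a double bond, C3-C6 rises to a double bond and C9-C3 drops to a single bond.

Signs aside, the labelled atoms bear 0.19 e more charge at the transition state than at the reactant end of the path.

In every 100 steps computed alike whose labelled atoms bear over 0.10 e more charge, signs aside, at the transition state, acetonitrile in the conductor-like model lowers the barrier in 64, raises it in 15 and leaves it about the same in 21: this step belongs to the 64 with the lower barrier; in SMD acetonitrile lowers this step's barrier.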